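The structure under examination is this one: `c1cc2c(occ(/C=[CH:1]/[C:4]([NH:7][c:5]3c(ccc[cH:3]3)OC)=[O:6])c2=O)cc1OC`. Begin at the methoxy group on the benzene half of the chromone core and cross the fused ring, which holds a ring oxygen and a ketone. Leave that ring at the carbon beside the ketone and follow the vinyl arm through C1 to the carbonyl carbon C4, which carries O6. C4 is bonded to N7, and N7 carries H7 and an aryl ring joined through C5. That ring has a methoxy group at one ortho position and C3, with its hydrogen, at the other. The moving part is C4-N7. The motion is a rotation around the carbon-nitrogen bond in an N-aryl amide. The answer sets out a forecast from the drawing, then the calculation. OrbMol v2 (a neural network potential) supplied both energies and geometries.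

The forecaster read C4-N7 as an amide bond, with the nitrogen lone pair feeding the carbonyl at C4 and O6. Turning the bond broke that donation, and the forecaster took this loss as the source of the barrier. Starting from a plain secondary amide, the forecaster reduced the cost, as the aryl ring on N7 competed for the lone pair and the vinyl arm on C4 made the carbonyl a poorer acceptor. Against this, the start looked extra stable, with the ring lying nearly flat, H7 beside the ortho methoxy oxygen and the hydrogen on C3 touching O6, and twisting gave up part of those contacts. The end form placed the ring on the same side as the vinyl arm, near the hydrogen on C1, and the forecaster judged that this clash forced the ring out of the amide plane and left the end clearly uphill. At the transition state the nitrogen was taken to pyramidalise and its lone pair to leave the carbonyl, stretching C4-N7 towards a single bond.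

The scale is gas-phase electronic energy, from the starting form. The calculation locates a saddle point 13.8 kcal/mol above the start. The barrier comes from one initial conformer. For the barrier the guess came to 17.0 kcal/mol, 3.2 kcal/mol too high. The step ends 4.3 kcal/mol above its start, and the profile is completed by 9.5 kcal/mol for the reverse step. For the end minus the start the guess stood at 5.0 kcal/mol, 0.7 kcal/mol too high. The potential approximates ωB97M-V in def2-TZVPD.

The geometry comes next, beginning with the atoms that travel. The side of O6 is held by C5 at the outset and by H7 at the finish. The torsion O6-C4-N7-H7 reads 68° at the top, against about 175° at the outset and about 15° at the finish. The torsion angle O6-C4-N7-C5 reads -62° at the top, against about -5° at the outset and about -170° at the finish. At the top C5 and H7 straddle the carbonyl plane and lean toward O6. The bond itself and its nitrogen follow. At the top C4-N7 reads 1.44 Å; it is 1.36 Å at the outset and 1.37 Å at the finish. The guess of 1.44 Å for the axis at the transition state met the computed value. At the top the angle sum at N7 comes to about 340°; it is 360° at the outset and 360° at the finish. The remaining changes lie along the two arms of the amide. At the top C4-C1 measures 1.47 Å; it is 1.49 Å at the outset and 1.49 Å at the finish. The group joined through C1-C4 turns as well, and N7-C5 turns as well on the way. The departure from flat about N7-C5 goes from about 0° at the outset to about 35° at the top and to about 45° at the finish. One limit on this account remains to be stated. Only one of the two paths over the top was followed.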